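Both sides of this step keep the same bonds, the same rings and the same ethyl ester in `C(F)(F)(F)c1ccc(-c2c[cH:5][c:3]([C:1]([NH:2][c:6]3ccc4nc(C(OCC)=O)cn4c3)=[O:4])cc2)cc1`. The motion is a rotation around the carbon-nitrogen bond in an N-aryl amide. The carbonyl carbon C1 holds O4, N2 and the ring carbon C3, while N2 holds C1, H2 and the ring carbon C6. C6 belongs to the pyridine-like ring of a fused bicycle, with a single ring carbon between it and the bridgehead nitrogen, and the ethyl ester sits on the imidazole-like ring. The neural network potential OrbMol v2 yielded both geometries and energies. C3 belongs to a benzene ring whose member C5, bonded to C3, carries a hydrogen. Opposite C3, that ring bears a further benzene ring, which ends in a trifluoromethyl group.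

The drawing leaves several matters open. Which group lies beside O4 at each end of the step? What becomes of C1-N2 and the geometry at N2 on the way up? Do the groups on either side stay still while the amide turns? What does the crossing cost?

C6 and H2 trade places: C6 is on the side of O4 at the outset, H2 at the finish. The torsion O4-C1-N2-H2 is about 170° at the outset, 70° at the top and about 5° at the finish. The torsion angle O4-C1-N2-C6 reads -59° at the top, against about 0° at the outset and about -160° at the finish. At the top C6 and H2 straddle the carbonyl plane and lean toward O4. At the top C1-N2 is 1.45 Å; it is 1.37 Å at the outset and 1.38 Å at the finish. At the outset the angle sum at N2 is 360°, at the top about 340°, at the finish 357°. C1-O4 passes from 1.22 Å at the outset to 1.20 Å at the top and to 1.21 Å at the finish. The group joined through C6-N2 turns as well. The group joined through C1-C3 turns as well. The twist about C1-C3 (zero when flat) reads about 5° at the top, against about 25° at the outset and about 40° at the finish. C1-C3 is 1.50 Å at the outset, 1.48 Å at the top and 1.50 Å at the finish.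

OrbMol v2 approximates ωB97M-V with def2-TZVPD. The energies come from those same calculated structures. Barriers start from the starting form, as gas-phase electronic energy, unless said otherwise. The outward crossing takes a barrier of 15.1 kcal/mol in electronic energy. The barrier belongs to a single initial conformer. The second minimum sits 3.2 kcal/mol above the first in electronic energy. The return crossing takes a barrier of 11.9 kcal/mol in electronic energy for the way back. The outward step also carries 14.2 kcal/mol as the free energy of activation at 298 K and one atmosphere (low modes after Grimme). In free energy at 298 K the end lies at 3.0 kcal/mol against the start. Only one of the two ways over the top was followed.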